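A: In `C[C@@H:1]([O:3][CH:2]=[CH2:9])[C:6]#[C:8]c1ccoc1>>C[CH:1]=[C:6]=[C:8](c1ccoc1)[CH2:9][CH:2]=[O:3]`, C1 carries a methyl group and a hydrogen and is bonded to O3 and to the alkyne carbon C6. C8, at the other alkyne end, carries a furan ring. C2 and C9 make up the vinyl group on O3, and C9 is a bare methylene end.

B: Which bonds have to change?

A: C9-C8 forms and O3-C1 breaks. C2-O3 rises to a double bond and C9-C2 drops to a single bond, so the vinyl ether becomes an aldehyde; C1-C6 rises to a double bond and C6-C8 drops from a triple to a double bond.

B: What is the step called?

A: The step drawn here, read from left to right, is a propargyl Claisen-type [3,3]-sigmatropic rearrangement to an allene. In the computed transition state, the group on the carbon losing its bond to oxygen is pseudo-axial: seen along the breaking bond, it lies nearer than that carbon's hydrogen to the carbon beyond the oxygen; the pseudo-equatorial arrangement was not computed, so this barrier is that of the pseudo-axial arrangement alone and is not shown to be the reaction's lowest.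

B: What would one expect from the structures alone?

A: The forecaster reasoned that the six atoms would shift in one concerted event, with one transition state and no intermediate. The forecaster argued that the methyl group on C1 would weaken the carbon-oxygen bond and would help carry the positive charge developing on C1. It reasoned that O3-C1 would therefore break ahead of C9-C8, and that the methyl group would lower the barrier a little. The furan ring on C8 should lower the barrier slightly through conjugation. The forecaster thought that bending the alkyne toward an allene would partly offset these gains. It concluded that the transition state would sit near the middle of the path, since bond breaking would lead and the reaction would release energy.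

B: Then to the calculation. What are its terms?

A: The level is B3LYP-D3(BJ)/def2-SVP in the gas phase and the energies are given in electronic energy, unless something else is named; a barrier is counted from the minimum at the reactant end of the path; bond orders are Wiberg bond orders in the IAO basis.

B: Where does the transition state lie?

A: The transition state comes at 40% of the stretch of the path in which the bonds change. For C9-C8 and O3-C1, 40% into the stretch of the path in which the bonds change, the electronic energy at B3LYP-D3(BJ)/def2-SVP in the gas phase stands at 26.3 kcal/mol above the minimum at the reactant end of the path; C9-C8 is 2.31 Å long (bond order 0.28), O3-C1 is 1.92 Å long (0.42). The blind forecast that the transition state would be central holds: judged by how far the bond changes have come at the transition state, 42% on average (under 40% early, over 60% late), the transition state is central; the per cent of the stretch says where it lies on the way, which is another measure.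

B: How high is the climb?

A: The calculation finds a 32.2 kcal/mol barrier in electronic energy above the minimum at the reactant end of the path at ωB97M-V/def2-TZVP//B3LYP-D3(BJ)/def2-SVP in the gas phase. The path itself carries a 26.3 kcal/mol barrier in electronic energy above the minimum at the reactant end of the path at B3LYP-D3(BJ)/def2-SVP in the gas phase. The blind forecast of 27.0 kcal/mol for the barrier in electronic energy above the minimum at the reactant end of the path at B3LYP-D3(BJ)/def2-SVP in the gas phase lies 0.7 kcal/mol over the calculated value and counts as a hit.

B: And the shape of the path as a whole?

A: The blind forecast that the path would run in one stage holds: the path runs in one stage.

B: At what point does each of the two drawn bonds reach the midpoint of its change?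

A: O3-C1 reaches half of its change at 36% of the stretch of the path in which the bonds change, and C9-C8 reaches half of its change at 56% of that stretch. Concerning the sequence, the blind forecast that O3-C1 would change before C9-C8 along the path has the numbers leaning in its favour: they put O3-C1 ahead, though not by enough on every measure for a firm call.

B: What do C9-C8 and O3-C1 look like further along the path?

A: 96% into the stretch of the path in which the bonds change, the electronic energy at B3LYP-D3(BJ)/def2-SVP in the gas phase stands at 2.3 kcal/mol below the minimum at the reactant end of the path; C9-C8 is 1.61 Å long (bond order 0.90), O3-C1 is 2.40 Å long (0.04). The point at 96% of that stretch is not the path's end: its energy stands 17.4 kcal/mol above the minimum at the product end of the path. The step has a reaction energy of -19.7 kcal/mol in electronic energy between the minima at the two ends of the path at B3LYP-D3(BJ)/def2-SVP in the gas phase.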